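`[NH:7]=[CH2:9].C#C[NH:4][C:5]#C`

The bonds to make and break run among C9, N7, N4 and C5 in `[NH:7]=[CH2:9].C#C[NH:4][C:5]#C>>C#C[NH:4][CH2:9][NH:7][C:5]#C`. Sorted by what happens to the bonds, this step stands with steps that start from two molecules, from a public data set, recomputed at one level, in which likewise two carbon-nitrogen bonds form, a carbon-nitrogen bond breaks and a carbon-nitrogen double bond becomes a single bond. In the steps of one class the same bonds change and the same ones share an atom; the members have at most 10 non-hydrogen atoms.

One molecule, `[CH2:9]=[NH:7]`, is methanimine: C9 is a methylene carbon with two hydrogens, double-bonded to N7, which carries one hydrogen. The other, `C#C[NH:4][C:5]#C`, is a secondary amine: N4 carries one hydrogen and two ethynyl groups, and C5 is the carbon of one of those groups that is attached to N4 and triple-bonded to a terminal carbon. C9-N4 forms, joining the methylene carbon to the amine nitrogen. N7-C5 forms, giving the imine nitrogen the ethynyl group that holds C5. N4-C5 breaks, which parts that group from N4. C9-N7 drops to a single bond. At the saddle point the reacting atoms C9, N4, C5 and N7 form a ring of four atoms. The product `C#C[NH:4][CH2:9][NH:7][C:5]#C` has C9 as a methylene carbon bonded to both N4 and N7, and each of these two nitrogens now bears one hydrogen and one ethynyl group.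

The two barriers told here count from the separated molecules; in this class two molecules meet at the saddle point; all at B3LYP-D3(BJ)/def2-SVP in the gas phase, the geometries and harmonic frequencies too. A barrier with zero-point energy is the electronic barrier plus the change in the energy that vibrations retain at absolute zero. With zero-point energy the barrier of this step reads 51.8 kcal/mol, in electronic energy 49.9 kcal/mol: they differ by the correction, +1.9 kcal/mol. 102 steps of the class are counted: their median correction is +1.2 kcal/mol, and four of five run from +0.1 kcal/mol to +1.9 kcal/mol; this step's correction lies at the upper end of that range. The rule to carry over: electronic barrier plus 1.2 kcal/mol gives the barrier with zero-point energy, within 1.1 kcal/mol for at least four in five counted steps. For this step the sum is 51.1 kcal/mol, the computed barrier 51.8 kcal/mol: a gap of 0.7 kcal/mol, inside the margin.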